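A forecaster working from structures alone would see the drawing, the bonds that change, the level and the medium, and would see no computed number. The reaction as drawn is `N#CC[N:7]=[N+:9]=[N-:6].N#CC[C:5]1=[CH:3]CCCC1>>N#CC[N:7]1[N:9]=[N:6][C@@H:3]2CCCC[C@:5]12CC#N`. As drawn, from left to right, this step is a 1,3-dipolar cycloaddition of an azide to an alkene. Partner A is `N#CC[N:7]=[N+:9]=[N-:6]`, which bears N6, N7 and N9, and partner B is `N#CC[C:5]1=[CH:3]CCCC1`, which bears C3 and C5. In the azide, N6 is the terminal nitrogen, N9 is the central one and N7 carries the cyanomethyl arm. In the six-membered ring of the other molecule, C5 and C3 are joined by the double bond; C5 carries a cyanomethyl arm and C3 carries one hydrogen. Two bonds form, N7-C5 and N6-C3, and with N9 they close a five-membered ring. C5-C3 drops to a single bond, and so does N7-N9.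

The forecaster reasoned that both new bonds should form in a single transition state. It expected the unequal ends of the alkene to make that transition state distinctly asynchronous. The forecaster mistook N6 for the most nucleophilic end of the dipole, which in an azide is the substituted nitrogen, here N7, and reasoned that N6 should approach the less substituted C3 more closely. It expected N7-C5 to be the longer bond, since C5 would be the carbon better able to carry partial positive character. The forecaster judged the pairing of this azide with a trisubstituted alkene to be intrinsically sluggish. It assumed that the cyano groups, each insulated by a methylene, would give no strongly favourable orbital match. Losing the linear azide and pyramidalising a fully substituted carbon should add further cost at the saddle point, and the forecaster inferred its barrier from these costs. The forecaster judged that both bonds would stay distant from their final lengths while the reactant pi systems should be substantially disrupted. It concluded that the transition state would be central.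

Now the energy of the step: energies are given in electronic energy at B3LYP-D3(BJ)/def2-TZVP//B3LYP-D3(BJ)/def2-SVP in the gas phase and a barrier is counted from the complex of the two partners, unless something else is named. The calculation gives a barrier that comes to 24.5 kcal/mol above the complex of the two partners, in electronic energy at B3LYP-D3(BJ)/def2-TZVP//B3LYP-D3(BJ)/def2-SVP in the gas phase. The blind forecast of 25.0 kcal/mol for the barrier in electronic energy above the complex of the two partners at B3LYP-D3(BJ)/def2-TZVP//B3LYP-D3(BJ)/def2-SVP in the gas phase came out 0.5 kcal/mol too high, which counts as a hit. For the overall change, the path has a reaction energy that comes to -13.0 kcal/mol between the minima at the two ends of the path, in electronic energy at B3LYP-D3(BJ)/def2-TZVP//B3LYP-D3(BJ)/def2-SVP in the gas phase.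

The optimised saddle point has a single imaginary frequency of 364i cm-1. Along the path the bonds change in one stage. Its geometry holds N7-C5 measuring 2.17 Å at the transition state. The forecast of 2.35 Å for N7-C5 came out 0.18 Å too long. At the other end of the azide stands N6-C3 measuring 2.07 Å. The forecast of 2.15 Å for N6-C3 came out 0.08 Å too long, which counts as a hit. The finished ring has N7-C5 measuring 1.47 Å at the product end of the path and N6-C3 measuring 1.49 Å. N7-C5 makes up 40% of the stretching of the two forming bonds in the imaginary mode, while N6-C3 makes up 60% of the stretching of the two forming bonds in the imaginary mode.

How far have the bonds come at the saddle point? Here, by bond order is meant the Wiberg bond order in the IAO basis, by charge the IAO charge, at B3LYP-D3(BJ)/def2-SVP. Between the two molecules, partner A has taken up 0.13 e of charge at the transition state, and partner B has given up 0.13 e of charge at the transition state. The new contacts carry a bond order of 0.31 for N7-C5 at the transition state and a bond order of 0.41 for N6-C3. The bonds of the starting molecules stand at a bond order of 1.39 for N7-N9, a bond order of 1.45 for C5-C3 and a bond order of 2.05 for N9-N6. N7-C5 has covered 33% of the way to its product bond order, and N6-C3 has covered 42% of the way to its product bond order. On average the two forming bonds stand at 37% of their change in bond order, with a synchronicity of 0.87 at the transition state. The blind forecast that the transition state would be central does not hold: the saddle point is early. This step's reaction energy is better taken from ωB97M-V/def2-TZVP, which on the same geometries gives -23.7 kcal/mol.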